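The bonds at stake carry the labels of `O=C[C:7](C=O)=[S+:9][O-:3].CS[CH:5]=[CH2:4]>>CS[C@@H:5]1[C:7](C=O)(C=O)[S:9][O:3][CH2:4]1`: C7-C5 and O3-C4 have to form, and no bond is drawn as breaking. C7-S9 drops to a single bond, and C5-C4 drops to a single bond. On the left, C7 bears two formyl groups and is double-bonded to S9, which has a formal positive charge and carries O3 with a formal negative charge. The alkene partner has the methylthio group on C5, and C4 is its methylene end. In the product, C5, C7, S9, O3 and C4 make up a ring of five atoms, with both formyl groups on C7. The step drawn here, read from left to right, is a 1,3-dipolar cycloaddition of a sulfine (a thiocarbonyl oxide) to an alkene. The saddle point of this path is exo, with methylthio as the reference group, and its reacting atoms form a ring of five atoms.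

How high is that saddle point? Which number deserves the name of the barrier, when one saddle point can be quoted in several kinds of energy and from two starting points? What follows is electronic energy at ωB97M-V/def2-TZVP on geometries from B3LYP-D3(BJ)/def2-SVP in the gas phase, with each barrier counted from the separated molecules, wherever nothing else is named. For this step the calculation gives a 20.4 kcal/mol barrier above the separated molecules, in electronic energy at ωB97M-V/def2-TZVP//B3LYP-D3(BJ)/def2-SVP in the gas phase.

What happens to this number when the energy is taken beyond the bare electronic term? Zero-point motion comes in first, with a 21.9 kcal/mol barrier above the separated molecules, in electronic energy with zero-point energy at ωB97M-V/def2-TZVP//B3LYP-D3(BJ)/def2-SVP in the gas phase. Enthalpy is the next kind, and it brings a 21.2 kcal/mol barrier above the separated molecules, in enthalpy at ωB97M-V/def2-TZVP//B3LYP-D3(BJ)/def2-SVP in the gas phase. The free energy of activation is the free energy of the saddle point minus that of the starting state, the quantity that stands in the exponent of the rate expression of transition state theory. The harmonic treatment yields a 35.4 kcal/mol barrier above the separated molecules, in free energy (harmonic, 1 atm) at ωB97M-V/def2-TZVP//B3LYP-D3(BJ)/def2-SVP in the gas phase. Handling the low modes separately yields a 35.9 kcal/mol barrier above the separated molecules, in free energy (low modes after Grimme, 1 atm) at ωB97M-V/def2-TZVP//B3LYP-D3(BJ)/def2-SVP in the gas phase. The standard state is the last choice. The molar scale in the harmonic treatment comes to a 33.5 kcal/mol barrier above the separated molecules, in free energy (harmonic, 1 M) at ωB97M-V/def2-TZVP//B3LYP-D3(BJ)/def2-SVP in the gas phase. On the molar scale, handling the low modes separately yields a 34.0 kcal/mol barrier above the separated molecules, in free energy (low modes after Grimme, 1 M) at ωB97M-V/def2-TZVP//B3LYP-D3(BJ)/def2-SVP in the gas phase.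

Every number so far starts from the separated molecules. Where else can the count begin? The two partners also meet in a complex, the minimum at the reactant end of the path, and this minimum is a zero of its own. The climb from that minimum is a 28.3 kcal/mol barrier above the complex of the two partners, in electronic energy at ωB97M-V/def2-TZVP//B3LYP-D3(BJ)/def2-SVP in the gas phase. Its molar free-energy counterpart is a 29.8 kcal/mol barrier above the complex of the two partners, in free energy (harmonic, 1 M) at ωB97M-V/def2-TZVP//B3LYP-D3(BJ)/def2-SVP in the gas phase. Counted from the complex of the two partners the barrier in electronic energy at B3LYP-D3(BJ)/def2-SVP in the gas phase is 14.3 kcal/mol higher than counted from the separated molecules. Keep basis-set superposition in mind: with a double-zeta basis, partners that sit close use each other's basis functions, so the complex and the saddle point both come out a few kcal/mol too low relative to the separated molecules.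

Where does the step lead? The path has a reaction energy of -22.8 kcal/mol between the minima at the two ends of the path, in electronic energy at B3LYP-D3(BJ)/def2-SVP in the gas phase. It also has a reaction energy of -24.8 kcal/mol between the minima at the two ends of the path, in electronic energy at ωB97M-V/def2-TZVP//B3LYP-D3(BJ)/def2-SVP in the gas phase.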